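In the reaction `C[C:7]1=[CH:6][CH:4]=[C:1](C=O)[CH2:3][S:8](=O)(=O)[CH2:10]1>>C[C:7](/[CH:6]=[CH:4]\[C:1](C=O)=[CH2:3])=[CH2:10].O=[S:8]=O`, the sulfonyl sulfur S8 bears two oxygen atoms and is bonded to the methylene carbons C3 and C10. As drawn, from left to right, this step is a cheletropic loss of sulfur dioxide from a 2,7-dihydrothiepine 1,1-dioxide to a hexa-1,3,5-triene whose middle double bond is cis along the chain. C3 is bonded to C1, which bears the formyl group, and C10 is bonded to C7, which bears the methyl group. The reactant has a seven-membered ring made up of S8 and six carbons. In this ring, C1-C4 and C6-C7 are drawn as double bonds, joined through the single bond C4-C6, and C4 and C6 each carry one hydrogen. Two bonds break: C3-S8 and C10-S8. S8 leaves with its two oxygen atoms as sulfur dioxide, and the six ring carbons remain as an open chain with C3 and C10 at its ends. In that chain, C3-C1 rises to a double bond, C7-C10 rises to a double bond and C4-C6 rises to a double bond. C1-C4 drops to a single bond, and C6-C7 drops to a single bond. Every barrier here is an electronic energy at B3LYP-D3(BJ)/def2-SVP; as its zero a barrier has the reactant at its lowest located minimum; every structure stays as optimised in the gas phase; a solvent model changes the energy alone. The barrier of this step is 21.9 kcal/mol in the gas phase, 22.7 kcal/mol in a conductor-like polarizable continuum model of toluene: a change of +0.8 kcal/mol. With 137 steps of this class counted, the shift of the barrier has +0.6 kcal/mol as its median and +0.1 kcal/mol to +0.8 kcal/mol as the span of eight in ten; this step is one of the counted; it lies at the upper edge of that span. When a further step of the class is taken up, the class's rule gives that step's barrier in the conductor-like model of toluene as the one in the gas phase plus 0.6 kcal/mol; the margin that goes with the estimate is 0.5 kcal/mol, the farthest that the span runs from its median; what the margin covers is the shift's spread among the counted steps, not a model's error; at 0.5 kcal/mol the margin is over half of the median's 0.6 kcal/mol: the rule says which way the barrier shifts rather than how far. Carried out on this step, the rule gives 21.9 kcal/mol plus 0.6 kcal/mol, that is 22.5 kcal/mol; the calculation in the conductor-like model of toluene gives 22.7 kcal/mol; the two lie 0.2 kcal/mol apart, inside the margin; with nothing added the gap would be 0.8 kcal/mol. This step's gas-phase barrier is better taken from ωB97M-V/def2-TZVP, which on the same geometries gives 38.1 kcal/mol.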